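`Clc1ccccc1[C:4]#[N+:7][O-:1].CO[C:3]#[CH:5]>>CO[c:3]1[c:4](-c2ccccc2Cl)[n:7][o:1][cH:5]1`

`CC(C)[C:4]#[N+:7][O-:1].CO[C:3]#[CH:5]>>CO[c:3]1[c:4](C(C)C)[n:7][o:1][cH:5]1`

The pair shown is made of two reactions of a single class: from left to right as drawn, a 1,3-dipolar cycloaddition of a nitrile oxide to an alkyne each time.

One thing separates the two structures: the group on C4, a 2-chlorophenyl group in the 2-chlorophenyl member and an isopropyl group in the isopropyl member. On the left-hand side of each reaction stand two separate molecules. One is the nitrile oxide, a chain of C4, N7 and O1 with a triple bond between C4 and N7, a formal plus charge on N7 and a formal minus charge on O1. The other is the alkyne, whose triple bond joins C3, which bears the methoxy group, to C5, which bears a hydrogen. On the right-hand side stands one neutral molecule with a five-membered ring of O1, N7, C4, C3 and C5. It has two bonds that the left-hand side does not have: C4-C3 and O1-C5. No pair of atoms loses its link, but both triple bonds are gone: C4-N7 and C3-C5 are ring bonds on the right-hand side. On both sides the varied group is bonded directly to C4, an atom whose bonds change. In the 2-chlorophenyl member, the chlorine stands on the phenyl carbon next to the one bonded to C4. In the isopropyl member, the group's central carbon is bonded to C4.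

Right-hand side less left-hand side, taken between the separate, relaxed molecules of the two sides: that is either member's reaction energy; the four reaction energies are computed at B3LYP-D3(BJ)/def2-SVP for the gas phase; a difference of 1.0 kcal/mol or less is too close to call; above that, the lower reaction energy is the more negative or less positive one; reactants and products keep the structures optimised at B3LYP-D3(BJ)/def2-SVP, where their harmonic frequencies are computed as well; the conditions behind a free energy are an ideal gas at 1 atm for each molecule, and 298.15 K; where two molecules become one, the free motion of two is traded for vibration in one, and the entropy so lost puts the reaction energy in free energy above the electronic one.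

The reaction energies in electronic energy are -81.9 kcal/mol (the 2-chlorophenyl member) and -85.3 kcal/mol (the isopropyl member); the isopropyl member's reaction energy is the lower of the two, by 3.4 kcal/mol.

In free energy the reaction energy of the 2-chlorophenyl member is -63.1 kcal/mol and that of the isopropyl member -66.2 kcal/mol: the isopropyl member is lower in reaction energy by 3.1 kcal/mol.

On paper, the isopropyl member's reaction forwards and the 2-chlorophenyl member's backwards add up to an exchange, whose energy is the isopropyl member's reaction energy less the 2-chlorophenyl member's.

Between electronic energy and free energy the shifts in reaction energy are +18.8 kcal/mol for the 2-chlorophenyl member, +19.1 kcal/mol for the isopropyl member; with its sign, the difference is -3.4 kcal/mol before and -3.1 kcal/mol after the change, 0.3 kcal/mol apart.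

In this class, where 101 pairs of 82 reactions are counted, this change of the kind of energy shifts a reaction energy by 17.8 kcal/mol and the difference within a pair by 0.8 kcal/mol, median sizes; in eight pairs out of ten the difference changes by at most 1.6 kcal/mol; ranking is possible in electronic energy for 61 pairs: in free energy the ranking comes out the same in 52, opposite in none, too close to call in 9; this pair is part of that count.

For one more pair from the class, estimate the difference in free energy by the one in electronic energy; eight times out of ten the two lie within 1.6 kcal/mol; of the 61 ranked pairs the ranking survives in 52; single reaction energies are shifted at least twice as much, 17.8 kcal/mol against 0.8 kcal/mol in the median; whether the harmonic treatment is right in itself, these counts do not say.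

This pair's own difference changes by 0.3 kcal/mol between the two settings, within the rule's 1.6 kcal/mol; the ranking is the same both times: the isopropyl member lies lower in electronic energy and in free energy.

How often such an estimate holds was counted on some computed cases of the class; for further cases it may hold less often.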